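`N#Cc1cccc([C:10]2=[CH:6][CH:7]=[CH:8][CH2:5][S:4](=O)(=O)[CH2:2]2)c1`

A forecaster given only the drawing would look first at the sulfur S4, which should catch the eye with its two oxygens and its place in a seven-membered ring. The step on the page is `N#Cc1cccc([C:10]2=[CH:6][CH:7]=[CH:8][CH2:5][S:4](=O)(=O)[CH2:2]2)c1>>N#Cc1cccc([C:10](/[CH:6]=[CH:7]\[CH:8]=[CH2:5])=[CH2:2])c1.O=[S:4]=O`. The step drawn here, read from left to right, is a cheletropic loss of sulfur dioxide from a 2,7-dihydrothiepine 1,1-dioxide to a hexa-1,3,5-triene whose middle double bond is cis along the chain. The ring of the reactant holds seven atoms, S4, C2, C10, C6, C7, C8 and C5, in that order around it. C10 bears the aryl ring, and that ring carries a cyano group. C5 is joined to C8, and C2 is joined to C10. Two bonds break, C5-S4 and C2-S4, and the sulfur leaves with both of its oxygens. As drawn, C5-C8, C7-C6 and C10-C2 rise to double bonds, and C8-C7 and C6-C10 drop to single bonds. The open chain of the product runs C2, C10, C6, C7, C8, C5.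

The forecaster reasoned that both carbon-sulfur bonds would break in one event and that the double bonds of the ring would shift along the chain. It reasoned that sulfur dioxide would leave as a stable small molecule. The forecaster expected the aryl ring on C10 to add conjugation to the new C10-C2 double bond. The forecaster argued that this conjugation would lower the barrier somewhat as the triene emerged. It thought the cyano group too remote to help or hurt much. The forecaster expected both carbon-sulfur bonds to be clearly stretched at the transition state and expected them to differ. Loosening C2-S4 should develop partial radical or cationic character next to C10. The forecaster reasoned that the aryl ring and the forming diene would delocalise that character, but was mistaken about the aryl ring, which cannot do so from the middle carbon of the C2-C10-C6 allyl unit. On that premise, C2-S4 should be the more advanced bond and should end up the longer of the two. The forecaster thought that C5-S4 would lag because C5 had only the diene fragment at C8 beside it. The forecaster pictured the sulfur on its way to a bent triatomic geometry and the triene not yet planar. The forecaster judged the transition state central on the path.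

What, then, happens to the two carbon-sulfur bonds? The path opens with C5-S4 measuring 1.85 Å at the reactant end of the path and C2-S4 measuring 1.84 Å. Next in the calculation comes C5-S4 measuring 2.56 Å at the transition state. The forecast of 2.20 Å for C5-S4 is 0.36 Å shorter than the calculated value. The optimised structure has, for the other bond, C2-S4 measuring 2.22 Å. The forecast of 2.35 Å for C2-S4 is 0.13 Å longer than the calculated value and counts as a hit.

How far have the bonds come by this point? By bond order is meant the Wiberg bond order in the IAO basis, by charge the IAO charge, at B3LYP-D3(BJ)/def2-SVP. The two breaking bonds carry a C5-S4 bond order of 0.18 at the transition state and a C2-S4 bond order of 0.36. Counted as progress, C5-S4 has made 76% of its change in bond order, and C2-S4 has made 54% of its change in bond order. C5-S4 is further along than C2-S4 at the transition state. The forecast that C2-S4 would be the more advanced and the longer bond does not hold. On average the two breaking bonds stand at 65% of their change in bond order at the transition state. The blind forecast that the transition state would be central does not hold: this is a late transition state.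

What of the carbon chain? Among the bonds drawn single in the reactant, the calculation shows a C5-C8 bond order of 1.62 at the transition state, a C7-C6 bond order of 1.55 and a C10-C2 bond order of 1.39. Among those drawn double in the reactant, it shows a C8-C7 bond order of 1.28 and a C6-C10 bond order of 1.29. The charges come next, with 1.91 e on S4 at the reactant end of the path against 1.46 e on S4 at the transition state. The methylene end of the chain has -0.44 e on C5 at the reactant end of the path against -0.29 e on C5 at the transition state.

That leaves the energies. For these, barriers are counted from the minimum at the reactant end of the path; unless something else is named they are given in free energy (harmonic, 1 atm), in the gas phase, at ωB97M-V/def2-TZVP//B3LYP-D3(BJ)/def2-SVP. The balance of the whole step comes to a reaction energy of 14.7 kcal/mol in free energy (harmonic, 1 atm) between the minima at the two ends of the path at ωB97M-V/def2-TZVP//B3LYP-D3(BJ)/def2-SVP in the gas phase. The surroundings enter next: going from the gas phase to the SMD (solvation model based on density) continuum model of acetonitrile at B3LYP-D3(BJ)/def2-SVP, in electronic energy, moves the barrier, counted from the reactant at its lowest located minimum, by 0.9 kcal/mol, which counts as about the same. The other medium gives a companion figure: going from the gas phase to the SMD (solvation model based on density) continuum model of toluene at B3LYP-D3(BJ)/def2-SVP, in electronic energy, moves the barrier, counted from the reactant at its lowest located minimum, by 0.5 kcal/mol, which counts as about the same. How high is the climb itself? In the calculation, the barrier in free energy (harmonic, 1 atm) above the minimum at the reactant end of the path in the gas phase, always with the saddle point and the minima on both sides as optimised at B3LYP-D3(BJ)/def2-SVP, comes to 17.3 kcal/mol at B3LYP-D3(BJ)/def2-SVP, 22.3 kcal/mol at B3LYP-D3(BJ)/def2-TZVP, 29.6 kcal/mol at M06-2X/6-31G(d), 27.8 kcal/mol at ωB97X-D/def2-SVP and 34.2 kcal/mol at ωB97M-V/def2-TZVP. The blind forecast of 27.0 kcal/mol for the barrier in free energy (harmonic, 1 atm) above the minimum at the reactant end of the path at ωB97M-V/def2-TZVP//B3LYP-D3(BJ)/def2-SVP in the gas phase lies 7.2 kcal/mol under the calculated value.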